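`CC/[CH:9]=[N+:6](/C)[O-:8].C[C:4]([N+](=O)[O-])=[CH2:3]`

The bonds to make are C9-C3 and O8-C4, and no bond has to break outright: `CC/[CH:9]=[N+:6](/C)[O-:8].C[C:4]([N+](=O)[O-])=[CH2:3]>>CC[C@H:9]1[N:6](C)[O:8][C@:4](C)([N+](=O)[O-])[CH2:3]1`. The step drawn here, read from left to right, is a 1,3-dipolar cycloaddition of a nitrone to an alkene. The nitrone brings three atoms in a row: C9, N6 and O8. C9 carries one hydrogen and an ethyl group and is double-bonded to N6. N6 carries a methyl group and a formal plus charge. O8 is bonded to N6 alone and carries a formal minus charge. The alkene brings two atoms, C3 and C4. C3 is a plain methylene end with two hydrogens. C4 has no hydrogen: it carries a methyl group and a nitro group. Mind the pairing when rereading this: C9 bonds to the methylene end C3, and O8 bonds to C4, the carbon with the nitro group. C9-N6 drops to a single bond, and C3-C4 drops to a single bond. The ethyl group, the two methyl groups and the nitro group are drawn unchanged on both sides, and none of their atoms carries a label. The saddle point is endo, and at it the reacting atoms form a ring of five atoms. New in the product is a saturated five-membered ring, with O8, N6, C9, C3 and C4 in that order around it. N6 and O8 are neutral there, and N6 keeps its methyl group. C9 now bears the ethyl group and one hydrogen as a stereocentre, C4 bears O8, the methyl group and the nitro group as a second stereocentre, and C3 is a ring methylene. The geometries come from B3LYP-D3(BJ)/def2-SVP; the barriers, electronic energies in the gas phase, count from the complex of the two partners. The two molecules first bind to a complex that lies 10.6 kcal/mol below them at B3LYP-D3(BJ)/def2-SVP; from the separated molecules the saddle point stands at 1.4 kcal/mol: the barriers here count from the complex, where the climb starts. The depth of the complex is no sharp number here: in a double-zeta basis close partners borrow each other's basis functions, and that lowers both the complex and the transition state by a few kcal/mol against the separated molecules. This step's barrier reads 12.0 kcal/mol at B3LYP-D3(BJ)/def2-SVP and 16.4 kcal/mol at ωB97M-V/def2-TZVP, a move by +4.4 kcal/mol. That move has a median of +2.8 kcal/mol in its class (386 steps computed alike) and runs from +1.4 kcal/mol to +4.1 kcal/mol in eight of ten: this step lies over the upper end of that span. The barrier at B3LYP-D3(BJ)/def2-SVP with the class's median added came within 1.4 kcal/mol of the barrier at ωB97M-V/def2-TZVP in eight of ten or more of these steps: allow for as much on a next step of the class. This step's own sum, 14.8 kcal/mol, misses its barrier at ωB97M-V/def2-TZVP by 1.6 kcal/mol: more than the allowance; taken as it is, the barrier at B3LYP-D3(BJ)/def2-SVP misses that at ωB97M-V/def2-TZVP by 4.4 kcal/mol; this step is one of the 386 steps counted.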